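What can be trusted before any energy is known? Only the drawing. Take the methyl member: `C[N:4]=[N+:8]=[N-:9].N#Cc1cccc([C:5]#[CH:2])c1>>C[n:4]1[n:8][n:9][c:5](-c2cccc(C#N)c2)[cH:2]1`. The azide `C[N:4]=[N+:8]=[N-:9]` is a chain of three nitrogens, N4, N8 and N9, with the methyl group on N4 and nothing on N9. The alkyne `[CH:2]#[C:5]c1cccc(C#N)c1` has a hydrogen on C2 and, on C5, an aryl ring that carries a cyano group.

Which bonds have to form? Two: N4-C2 and N9-C5. They close a ring of five atoms at the transition state, made up of N4, N8, N9, C5 and C2. The varied group therefore sits directly on a reacting atom, and the aryl ring sits on another.

What differs from member to member? The alkyne is common to all four, and the difference lies in the group on N4: ethyl in `CC[N:4]=[N+:8]=[N-:9]`, allyl in `C=CC[N:4]=[N+:8]=[N-:9]`, methoxymethyl in `COC[N:4]=[N+:8]=[N-:9]`. Three of these groups join N4 through a methylene carbon, and the methyl group stands apart. On that methylene the ethyl group has a methyl carbon, the allyl group a carbon-carbon double bond, and the methoxymethyl group an oxygen, one carbon away from N4. Methyl, ethyl and allyl are plain hydrocarbon groups, and methoxymethyl is the one that holds oxygen.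

What might such differences do to the barrier? The forecaster reasoned that the alkyne would take up density from the azide, and that the ease of this donation would govern the barrier. The forecaster thought that the oxygen of the methoxymethyl group would pull density from the azide and make it a poorer donor. It expected the highest barrier for that member. Among the hydrocarbon groups the differences should be small. The forecaster argued that ethyl would donate slightly better than methyl and would bring extra contact with the aryl ring, so it expected the lowest barrier there. Allyl should come just above ethyl, since the forecaster judged that the vinyl group would withdraw weakly. Contact between the alkene and the arene should still keep allyl below methyl. Methyl would offer the weakest donation and the least contact, and it was expected to come third.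

Can so fine a ranking be tested at all? Each energy needs its terms: here the level is ωB97M-V/def2-TZVP//B3LYP-D3(BJ)/def2-SVP in the gas phase, energies are told in electronic energy and a barrier is measured from the separated molecules, save where something else is named. The blind forecast that the barriers would rise in the order the ethyl member, the allyl member, the methyl member and the methoxymethyl member stays open: the calculation does not settle it: in rising order of the barrier in electronic energy above the separated molecules at ωB97M-V/def2-TZVP//B3LYP-D3(BJ)/def2-SVP in the gas phase: the ethyl member, 19.1 kcal/mol, and the allyl member, 19.3 kcal/mol, and the methoxymethyl member, 19.4 kcal/mol, and the methyl member, 19.5 kcal/mol, about the same. Put as one spread, that comes to a range of 0.4 kcal/mol between the lowest and the highest value of the barrier in electronic energy above the separated molecules at ωB97M-V/def2-TZVP//B3LYP-D3(BJ)/def2-SVP in the gas phase in the series.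

Does the energy released on closing the ring differ between the members? The calculation gives a reaction energy for the methyl member of -77.1 kcal/mol in electronic energy between the separate, relaxed molecules of the two sides at ωB97M-V/def2-TZVP//B3LYP-D3(BJ)/def2-SVP in the gas phase. Next stands a reaction energy for the ethyl member of -77.2 kcal/mol in electronic energy between the separate, relaxed molecules of the two sides at ωB97M-V/def2-TZVP//B3LYP-D3(BJ)/def2-SVP in the gas phase. The allyl case brings a reaction energy for the allyl member of -76.9 kcal/mol in electronic energy between the separate, relaxed molecules of the two sides at ωB97M-V/def2-TZVP//B3LYP-D3(BJ)/def2-SVP in the gas phase. For the methoxymethyl case there is a reaction energy for the methoxymethyl member of -76.0 kcal/mol in electronic energy between the separate, relaxed molecules of the two sides at ωB97M-V/def2-TZVP//B3LYP-D3(BJ)/def2-SVP in the gas phase.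

How far have the two new bonds come at the saddle point? Bond orders are Wiberg bond orders in the IAO basis and charges are IAO charges, at B3LYP-D3(BJ)/def2-SVP. The transition state is early in all four members. N4-C2 has made 23% of its change in bond order at the transition state of the methyl member, and N9-C5 has made 20% of its change in bond order. N4-C2 and N9-C5 are about equally far along at the transition state of the methyl member. Turning to ethyl, N4-C2 has made 24% of its change in bond order at the transition state of the ethyl member, and N9-C5 has made 19% of its change in bond order. With allyl, N4-C2 has made 23% of its change in bond order at the transition state of the allyl member, and N9-C5 has made 20% of its change in bond order. For methoxymethyl, N4-C2 has made 24% of its change in bond order at the transition state of the methoxymethyl member, and N9-C5 has made 20% of its change in bond order.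

A share of a bond order is one measure, so what of the distance itself? The optimised structures have N4-C2 at 2.13 Å at the transition state of the methyl member and N4-C2 at 2.13 Å at the transition state of the ethyl member. The remaining two carry N4-C2 at 2.13 Å at the transition state of the allyl member and N4-C2 at 2.13 Å at the transition state of the methoxymethyl member.

One question is left: does the atom that bears the varied group differ in charge from member to member? Here stand N4 with a charge of -0.18 e at the transition state of the methyl member and N4 with a charge of -0.19 e at the transition state of the ethyl member. Next come N4 with a charge of -0.19 e at the transition state of the allyl member and N4 with a charge of -0.21 e at the transition state of the methoxymethyl member.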